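Which bonds change in the step `C[N-:1][N+:7]#[C:6]C(F)(F)F.CC(=O)OC[C:9]#[C:3]C>>CC(=O)OC[c:9]1[c:6](C(F)(F)F)[n:7][n:1](C)[c:3]1C`, and what barrier does it carry? As drawn, from left to right, this step is a 1,3-dipolar cycloaddition of a nitrile imine to an alkyne. Two bonds have to be made, C6-C9 and N1-C3, and none has to be broken outright. The C6-N7 and C9-C3 triple bonds are each drawn as a double bond of the new ring when that ring is written with localised bonds. The nitrile imine is a chain of three atoms, N1, N7 and C6. N1 carries the formal negative charge and a methyl group, N7 carries the formal positive charge, and C6 carries the trifluoromethyl group. The alkyne has two different ends: C3 carries a methyl group, and C9 carries a methylene group whose oxygen belongs to the acetate ester. The product is a pyrazole, a five-membered ring of N1, N7, C6, C9 and C3 with two adjacent nitrogen atoms and neither formal charge left. In it, N1 and C3 each bear a methyl group, C6 bears the trifluoromethyl group, C9 bears the methylene group with the acetate ester, and N7 bears only its ring bonds. On geometries from B3LYP-D3(BJ)/def2-SVP throughout: electronic energies in the gas phase, with barriers from the separated molecules. This step's barrier reads 10.8 kcal/mol at B3LYP/def2-SVP and 3.3 kcal/mol at B3LYP-D3(BJ)/def2-SVP, a move by -7.5 kcal/mol. For that change the class's median is -6.0 kcal/mol over 112 steps computed alike; eight of ten lie between -7.6 kcal/mol and -4.8 kcal/mol; this step lies inside that span. With the median of the class added, the barrier at B3LYP/def2-SVP met the one at B3LYP-D3(BJ)/def2-SVP within 1.6 kcal/mol in eight of ten or more of the counted steps; the same sum and allowance serve for a next step computed alike. This step's own barriers, 10.8 kcal/mol at B3LYP/def2-SVP and 3.3 kcal/mol at B3LYP-D3(BJ)/def2-SVP, differ by 7.5 kcal/mol; the class's median added gives a sum of 4.8 kcal/mol, 1.5 kcal/mol away: within the allowance. None of the 112 steps counted is this step.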